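The 4-methoxyphenyl member: `COc1ccc([C:6]#[N+:3][S-:1])cc1.[CH:9]#[CH:8]>>COc1ccc(-[c:6]2[n:3][s:1][cH:8][cH:9]2)cc1`. The hydrogen member: `[CH:6]#[N+:3][S-:1].[CH:9]#[CH:8]>>[cH:6]1[n:3][s:1][cH:8][cH:9]1`. As drawn, from left to right, either reaction is a 1,3-dipolar cycloaddition of a nitrile sulfide to an alkyne.

One group separates the two structures: on C6 of the nitrile sulfide, the 4-methoxyphenyl member carries a 4-methoxyphenyl group and the hydrogen member a hydrogen atom. That group is a benzene ring bound to C6 through one ring carbon, with a methoxy group on the ring carbon opposite. In both members the nitrile sulfide is an open chain of three atoms, C6, N3 and S1: C6 is triply bonded to N3, which bears a formal positive charge, and N3 is singly bonded to S1, which bears a formal negative charge. The partner in both members is ethyne, whose carbons C9 and C8 share a triple bond and carry one hydrogen atom each. Two bonds form, C6-C9 and S1-C8, and these join the two ends of the chain to the two alkyne carbons. No bond breaks as drawn; the links C6-N3 and C9-C8 stay in place as ring bonds of the product. The changed group sits directly on C6, an atom that gains a bond. Each product is an isothiazole, a five-membered ring of S1, N3, C6, C9 and C8, and C6 keeps its substituent there.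

Gaps of 1.0 kcal/mol or less are left uncalled; either member's barrier starts from the separated molecules; the geometries come from B3LYP-D3(BJ)/def2-SVP for both levels; the barriers are given in electronic energy, in the gas phase. The 4-methoxyphenyl member comes to a barrier of 12.5 kcal/mol at B3LYP/def2-SVP, the hydrogen member to one of 9.7 kcal/mol; between the two lies a gap of 2.8 kcal/mol, the hydrogen member being the lower. At B3LYP-D3(BJ)/def2-SVP, the 4-methoxyphenyl member has a barrier of 6.7 kcal/mol and the hydrogen member one of 5.6 kcal/mol, a gap of 1.1 kcal/mol with the hydrogen member as the lower. The 4-methoxyphenyl member's barrier moves by -5.8 kcal/mol from B3LYP/def2-SVP to B3LYP-D3(BJ)/def2-SVP, the hydrogen member's by -4.1 kcal/mol; with its sign, as the hydrogen member's barrier less the 4-methoxyphenyl member's, the gap reads -2.8 kcal/mol and then -1.1 kcal/mol: a move of 1.7 kcal/mol. For the 343 pairs counted in this class, which 273 reactions make up, 7.8 kcal/mol is the median size of a barrier's move and 0.3 kcal/mol that of a gap's; eight of ten gaps move by 0.9 kcal/mol or less; 128 of the pairs have a gap that is called at B3LYP/def2-SVP: at B3LYP-D3(BJ)/def2-SVP the order is kept in 87 of these, turned round in 10 and too close to call in 31; this pair is one of those counted. For a further pair of this class, the gap at B3LYP/def2-SVP carries over to B3LYP-D3(BJ)/def2-SVP as it is, within 0.9 kcal/mol in eight cases of ten; the barriers themselves move at least twice as far: 7.8 kcal/mol in the median against 0.3 kcal/mol; what is counted is what the change of level does to a pair's gap, not the error of either level. For this pair the gap's move is 1.7 kcal/mol: beyond the 0.9 kcal/mol that covers eight cases of ten; the pair's order holds: the hydrogen member has the lower barrier at B3LYP/def2-SVP and at B3LYP-D3(BJ)/def2-SVP.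

How often such an estimate holds was counted on some computed cases of the class; for further cases it may hold less often.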